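Which bonds must be made and broken in the step `COC[C:10](=[C:4]=[O:3])[C:8](C)=[O:9].FC(F)(F)[CH:2]=[O:7]>>COC[C:10]1=[C:8](C)[O:9][C@H:2](C(F)(F)F)[O:7][C:4]1=[O:3]`, and what stands at the reacting atoms?

As drawn, from left to right, this step is a [4+2] cycloaddition of an alpha-oxoketene with a carbonyl compound to a 1,3-dioxin-4-one.

Two bonds form: O9-C2, from the acetyl oxygen to the aldehyde carbon, and C4-O7, from the middle carbon of the ketene unit to the aldehyde oxygen. The first reactant is the alpha-oxoketene, an open chain whose ketene unit is C10, C4 and O3 and whose acetyl carbonyl is C8 and O9. The second reactant is trifluoroacetaldehyde, with its carbonyl at C2 and O7. Nothing breaks outright between two atoms. What goes is a double bond in three places: C2-O7 drops to a single bond, O9-C8 drops to a single bond, and C10-C4 drops to a single bond. C8-C10 rises to a double bond. At C10 sits a methoxymethyl group, at C8 a methyl group, and at C2 a hydrogen and a trifluoromethyl group. The product is one molecule, and it holds a six-membered ring with two oxygen atoms in it. O9 and O7 are those two oxygen atoms, both bonded to C2, and O3 is a carbonyl oxygen on C4, outside the ring. In the product C2 is a stereocentre, drawn with one defined configuration.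

The level is B3LYP-D3(BJ)/def2-SVP in the gas phase, for geometries and harmonic frequencies too; the class is one in which two molecules become one; the two reaction energies told here are taken between the separate, relaxed molecules of the two sides, as the product side's energy less the reactant side's; each species counts as an ideal gas at 1 atm, 298.15 K. The correction of this step is +19.8 kcal/mol: its reaction energy is -36.8 kcal/mol in electronic energy and -17.0 kcal/mol in free energy. +16.3 kcal/mol is the entropy term by itself: two freely moving molecules have become one, which trades translation and rotation for vibration; the remaining +3.5 kcal/mol of the correction comes from zero-point energy and thermal enthalpy. Class aside, over 22,021 computed steps in which two molecules become one, none larger than 28 non-hydrogen atoms, the corrections centre on a median of +18.1 kcal/mol, with four in five between +16.1 kcal/mol and +19.7 kcal/mol; so a step of no known class is estimated by its electronic reaction energy plus 18.1 kcal/mol, with 2.0 kcal/mol as the margin. That count is mostly of cycloadditions, though, and a whole class of any kind can lie outside its margin, often at about 15 kcal/mol. Set apart as this class, 473 counted steps show a median correction of +19.7 kcal/mol, with +18.8 kcal/mol to +20.5 kcal/mol for four in five; this step lies inside that range. Knowing the class sharpens the estimate: add 19.7 kcal/mol to the electronic reaction energy of a further step to reach the one in free energy, margin 0.9 kcal/mol, as far as that range reaches from the median; what the margin covers is the correction's spread, not the error of a reaction energy. On this step the coarser rule gives -18.7 kcal/mol against -17.0 kcal/mol computed: 1.7 kcal/mol apart, inside the coarser rule's margin of 2.0 kcal/mol. The class's rule, worked likewise: -36.8 kcal/mol plus 19.7 kcal/mol gives -17.1 kcal/mol, 0.1 kcal/mol from the computed -17.0 kcal/mol, inside the class's margin of 0.9 kcal/mol; on this step the class's rule is the closer of the two.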